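Here is the molecule you asked about, and you want to know what it costs to swing its phenyl ring past the groups around it: `[c:3]1(nnc(C)[c:5](-[c:7]2[cH:8]cc(Cl)nc2)[c:6]1-[c:9]1[c:10]([F:4])cc(F)c[c:11]1[O:1]C)[Cl:2]`. Behind energies and structures stands a neural network potential named OrbMol v2. Start at the methyl group, which sits on a pyridazine ring, the aromatic ring with its adjacent pair of nitrogens. Walk round that ring from the methyl carbon, heading away from the nitrogens, and the next atom is C5, which carries a chloropyridine ring through C5-C7. Step on to C6, the atom we want. Its other ring neighbour is C3, which holds Cl2 and stands beside a ring nitrogen. Through C9-C6, C6 holds a difluorinated phenyl ring that also bears a methoxy group. The step is the passage of two joined aromatic rings through a common plane. Around C9-C6, C11 bears a methoxy group, C10 bears a fluorine, C3 bears a chlorine and C5 bears an aryl ring.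

The drawing leaves some things open. Which edge of the phenyl ring meets which neighbour on the way through? How far from flat is the top? Does the chloropyridine ring hold still during the turn? How much energy does the passage cost, and do start and end differ?

Take the shape first. The twist about C9-C6 reads 5° at the top, against about 70° at the outset and about 70° at the finish. The torsion C11-C9-C6-C3 measures 173° at the top. In the flat form C11 lines up with C5, and C10 with C3. Where C11 passes C5, the nearest approach is O1···C7 at 2.53 Å. On the edge where C10 faces C3, the closest contact at the top is F4···Cl2 at 2.61 Å. The angle C11-C9-C6 moves from 121° through 123° at the top to 121°. The group joined through C5-C7 turns as well.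

A word on the numbers before the energies. The potential was trained to match ωB97M-V/def2-TZVPD. Now the cost of the turn. Gas-phase electronic energy is meant, counted from the starting minimum. The path crosses a saddle point 37.3 kcal/mol above the start. The path started from one starting conformer. The end minus the start is 0.6 kcal/mol, too little to call one the lower. A second flat form, C11 beside C3, was left out.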